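In `C[C@@H:9](c1c(F)c(F)c(F)c(F)c1F)[OH:4].C1CC1[CH:1]=[O:8]>>C[C:9](c1c(F)c(F)c(F)c(F)c1F)=[O:4].C1CC1[CH2:1][OH:8]`, H9-C9 and O4-H4 break, while H9-C1 and H4-O8 form. As drawn, from left to right, this step is an uncatalysed transfer of two hydrogens from an alcohol to a carbonyl group. On the left, C9 carries a methyl group, a six-membered ring with five fluorine atoms, the oxygen O4 and the hydrogen H9, and O4 in turn carries H4. In the second molecule, `[O:8]=[CH:1]C1CC1`, C1 is doubly bonded to O8 and is also attached to a three-membered carbon ring. H9 passes from C9 to C1, and H4 passes from O4 to O8. C9-O4 rises to a double bond, giving `CC(=O)c1c(F)c(F)c(F)c(F)c1F`, and C1-O8 drops to a single bond, giving `OCC1CC1`.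

How high is the saddle point of this exchange, and how far does that height differ from one level to the next? The saddle point and the minima on both sides were optimised at B3LYP-D3(BJ)/def2-SVP in the gas phase. Every other level named here is a single point on those structures.

Here, unless something else is named, barriers are counted from the separated molecules and given in electronic energy, in the gas phase, at B3LYP-D3(BJ)/def2-SVP. Each shift below starts from the geometry's own level. One single point at a time, then. In electronic energy in the gas phase, the change from B3LYP-D3(BJ)/def2-SVP to B3LYP/6-31G(d)//B3LYP-D3(BJ)/def2-SVP raises the barrier, counted from the separated molecules, by 11.8 kcal/mol. The next level keeps the functional of the geometry's own level and changes the basis set. In electronic energy in the gas phase, the change from B3LYP-D3(BJ)/def2-SVP to B3LYP-D3(BJ)/def2-TZVP//B3LYP-D3(BJ)/def2-SVP raises the barrier, counted from the separated molecules, by 6.3 kcal/mol. The two levels after that use another functional, with two basis sets. In electronic energy in the gas phase, the change from B3LYP-D3(BJ)/def2-SVP to M06-2X/6-31G(d)//B3LYP-D3(BJ)/def2-SVP raises the barrier, counted from the separated molecules, by 6.9 kcal/mol. With the second basis set, in electronic energy in the gas phase, the change from B3LYP-D3(BJ)/def2-SVP to M06-2X/def2-TZVP//B3LYP-D3(BJ)/def2-SVP raises the barrier, counted from the separated molecules, by 9.0 kcal/mol. The last level brings a further functional. In electronic energy in the gas phase, the change from B3LYP-D3(BJ)/def2-SVP to ωB97M-V/def2-TZVP//B3LYP-D3(BJ)/def2-SVP raises the barrier, counted from the separated molecules, by 9.8 kcal/mol.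

Only now come the heights themselves, in the same order of levels, opening with the geometry's own level. Keeping the structures of the saddle point and of the minima on both sides as B3LYP-D3(BJ)/def2-SVP gave them, the barrier in electronic energy above the separated molecules in the gas phase is 18.9 kcal/mol at B3LYP-D3(BJ)/def2-SVP, 30.7 kcal/mol at B3LYP/6-31G(d), 25.2 kcal/mol at B3LYP-D3(BJ)/def2-TZVP, 25.8 kcal/mol at M06-2X/6-31G(d), 27.9 kcal/mol at M06-2X/def2-TZVP and 28.7 kcal/mol at ωB97M-V/def2-TZVP.

What separates the two sides of the step? The drawn count of bond types is the same on both sides: one carbon-oxygen double bond, one oxygen-hydrogen bond that has moved to the other oxygen, and one new carbon-hydrogen bond in place of the old one. The energy between the separate molecules is left to the calculation. The geometry's own level assigns the step a reaction energy of 3.1 kcal/mol at B3LYP-D3(BJ)/def2-SVP in the gas phase, in electronic energy, between the separate, relaxed molecules of the two sides. The first single point gives a reaction energy of 2.4 kcal/mol at B3LYP/6-31G(d)//B3LYP-D3(BJ)/def2-SVP in the gas phase, in electronic energy, between the separate, relaxed molecules of the two sides. Next stands a reaction energy of 2.6 kcal/mol at B3LYP-D3(BJ)/def2-TZVP//B3LYP-D3(BJ)/def2-SVP in the gas phase, in electronic energy, between the separate, relaxed molecules of the two sides. Then comes a reaction energy of 3.2 kcal/mol at M06-2X/6-31G(d)//B3LYP-D3(BJ)/def2-SVP in the gas phase, in electronic energy, between the separate, relaxed molecules of the two sides. The fourth single point gives a reaction energy of 3.1 kcal/mol at M06-2X/def2-TZVP//B3LYP-D3(BJ)/def2-SVP in the gas phase, in electronic energy, between the separate, relaxed molecules of the two sides. The fifth gives a reaction energy of 3.1 kcal/mol at ωB97M-V/def2-TZVP//B3LYP-D3(BJ)/def2-SVP in the gas phase, in electronic energy, between the separate, relaxed molecules of the two sides.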